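How close must the two reacting carbons come at the transition state of this step, and how high does the barrier stand?

The step as drawn is `N1(Cc2cscc2)C(C[CH:3][C@@H]1c1ccc(OC)cc1)=O.C(#N)[CH:1]=[CH2:8]>>N#C[CH:1][CH2:8][C@H:3]1[C@H](c2ccc(OC)cc2)N(C(C1)=O)Cc1ccsc1`.

The change drawn is an addition of a carbon radical to an alkene that carries an acceptor group.

The substrate contains a five-membered ring with a carbonyl group and a ring nitrogen, and that nitrogen carries a thiophene ring through a methylene link. The radical centre is C3, a ring carbon. One of its ring neighbours bears the para-methoxyphenyl group, and the other is a methylene group attached to the carbonyl carbon. In the acrylonitrile, C1 bears the cyano group and C8 is the methylene end of the alkene. The drawing joins C3 to C8. One bond forms, C3-C8, and C8-C1 becomes a single bond. In the product the unpaired electron stands on C1, beside the cyano group.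

Two questions about geometry arise from this reading. How long is the forming bond at the saddle point, and how much has the alkene bond stretched there?

In the reactants the alkene shows C8-C1 at 1.33 Å at the reactant end. The transition state has a C3-C8 separation of 2.29 Å in the transition structure and C8-C1 measuring 1.36 Å in the transition structure. The product has a C3-C8 separation of 1.53 Å at the path's end and C8-C1 measuring 1.49 Å at the path's end. Each pair of lengths describes one structure and says nothing about energy.

What, then, does the step cost, and where does it come out?

The energies and geometries are those of a neural network potential, OrbMol v2.

Throughout, barriers start from the two partners' complex, in gas-phase electronic energy.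

For this addition the calculation finds a 5.5 kcal/mol barrier. Only one starting arrangement and conformer of the partners was followed.

The balance of the step is a reaction energy of -28.1 kcal/mol, from one end of the path to the other. The potential was built to copy ωB97M-V/def2-TZVPD.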